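Which groups sit on or next to the reacting atoms of `CO[C:2]([C:7](C)=[O:5])=[C:4](C)[CH3:8]>>CO/[C:2](=[C:7](\C)[OH:5])[C:4](C)=[CH2:8]`? The reactant is an enone. C7 is its carbonyl carbon, double-bonded to O5, and it carries a methyl group and is joined to C2. C2 bears a methoxy group and is double-bonded to C4. C4 carries two methyl groups, and the carbon of one of them is C8, which holds H8.

The step drawn here, read from left to right, is a [1,5] sigmatropic shift of hydrogen from a methyl group, cis to the carbonyl group, to the oxygen of an enone or enal, giving a dienol.

Which bonds change between these atoms? H8-C8 breaks and H8-O5 forms in the same step. C8-C4 rises to a double bond, C4-C2 drops to a single bond, C2-C7 rises to a double bond and C7-O5 drops to a single bond.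

What is new in the product? In the dienol `[CH2:8]=[C:4](C)/[C:2](OC)=[C:7](/C)[OH:5]`, C7 bears a hydroxyl group made of O5 and the former H8, and C8 is a methylene end on C4.

Both barriers count from the reactant at its lowest located minimum, at B3LYP-D3(BJ)/def2-SVP, with geometries and harmonic frequencies of that level, as an ideal gas at 298.15 K and 1 atm; in this class one molecule passes through the saddle point. To reach a free energy of activation the electronic barrier is corrected for zero-point energy, for thermal enthalpy and, through minus the temperature times its change, for entropy.

This step's barrier: 28.5 kcal/mol in electronic energy, 25.9 kcal/mol in free energy; the correction is -2.6 kcal/mol. Among 225 steps of this class the correction runs from -2.0 kcal/mol to -1.2 kcal/mol in four cases of five, with -1.6 kcal/mol as its median; the step told here lies under that range.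

Expect a further step's barrier in free energy to be its electronic barrier less 1.6 kcal/mol, with a margin of 0.4 kcal/mol, as in at least four of five counted steps of the class. What the median correction gives here, 26.9 kcal/mol, misses the computed 25.9 kcal/mol by 1.0 kcal/mol: outside the margin.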